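Look at the board with me: two molecules, `CC(C)(C)[C:1]#[N+:3][CH2-:4]` and `CS[C:8]#[CH:5]`, and two ways to join them. What do you see in the one with nitrogen? A chain of three atoms, C1, N3 and C4, with a tert-butyl group on C1 and two hydrogens on C4. And in its partner? A triple bond between C8 and C5, with a methylthio group on C8 and a hydrogen on C5. Each end of the chain must bond to one carbon of that triple bond, and a ring of five atoms closes. There are two ways to pair the ends, and the pairing is what separates the paths.

One pairing is drawn as `CC(C)(C)[C:1]#[N+:3][CH2-:4].CS[C:8]#[CH:5]>>CS[C:8]1=[CH:5][CH2:4][N:3]=[C:1]1C(C)(C)C`. Here C1-C8 forms and C4-C5 forms: the carbon with the tert-butyl group meets the carbon with the methylthio group, and you get `CSC1=CCN=C1C(C)(C)C`. We call this the substituted carbon at substituted carbon path. The other pairing is drawn as `CC(C)(C)[C:1]#[N+:3][CH2-:4].CS[C:8]#[CH:5]>>CS[C:8]1=[CH:5][C:1](C(C)(C)C)=[N:3][CH2:4]1`. Here C1-C5 forms and C4-C8 forms: the carbon with the tert-butyl group meets the carbon with the hydrogen, and you get `CS[C:8]1=[CH:5][C:1](C(C)(C)C)=[N:3][CH2:4]1`. This is the substituted carbon at unsubstituted carbon path. Walk round the two rings. In one product the carbons bearing the two groups are neighbours; in the other, C5 stands between them.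

Three questions are open. How far have the new bonds come at each transition state? How high is each barrier? And how do the two ring products compare in energy?

We begin with the bonds, and for that you need a measure: by bond order is meant the Wiberg bond order in the IAO basis, at B3LYP-D3(BJ)/def2-SVP. Take the substituted carbon at substituted carbon path and go to its transition state. C1-C8 has made 15% of its change in bond order at the transition state of the substituted carbon at substituted carbon path, and C4-C5 has made 20% of its change in bond order. Now turn to the substituted carbon at unsubstituted carbon path, where the reacting atoms form a ring of five atoms at the transition state. C1-C5 has made 18% of its change in bond order at the transition state of the substituted carbon at unsubstituted carbon path, and C4-C8 has made 14% of its change in bond order. Where on the path do these saddle points stand? The transition state is early in both paths. And how do the two compare overall? The two paths are about the same in the mean share of their change in bond order that the two forming bonds have made and the synchronicity, all at the transition state.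

Now we come to energy. For everything that follows, keep one convention in mind: unless something else is named, an energy here is an electronic energy at ωB97M-V/def2-TZVP on geometries from B3LYP-D3(BJ)/def2-SVP in the gas phase and a barrier is counted from the separated molecules. How high are the two barriers from that common zero? From the substituted carbon at unsubstituted carbon path to the substituted carbon at substituted carbon path the barrier in electronic energy above the separated molecules at ωB97M-V/def2-TZVP//B3LYP-D3(BJ)/def2-SVP in the gas phase goes down by 1.1 kcal/mol, from 4.4 kcal/mol to 3.3 kcal/mol. The substituted carbon at substituted carbon path is favoured over the substituted carbon at unsubstituted carbon path, of the paths computed.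

What about the two ring products? The reaction energy in electronic energy between the separate, relaxed molecules of the two sides at ωB97M-V/def2-TZVP//B3LYP-D3(BJ)/def2-SVP in the gas phase on the substituted carbon at unsubstituted carbon path, -100.0 kcal/mol, is lower than that on the substituted carbon at substituted carbon path, -97.2 kcal/mol. One comparison remains, for you to hold beside that gap in the barriers: the barrier in electronic energy above the separated molecules at B3LYP-D3(BJ)/def2-SVP in the gas phase on the substituted carbon at substituted carbon path, 0.1 kcal/mol, is lower than that on the substituted carbon at unsubstituted carbon path, 1.4 kcal/mol.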